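Start with what the forecaster could see, and what it could not. It had the drawn structures, the list of bonds that change, the method and the medium. It had no energy, no length and no bond order from the calculation. You are in the same position for the next minute, so look at the reactant `[H]/N=[C:8]1/[CH2:4][O:7][NH:5][CH:6]1O` with me.

What is in front of you? A ring of five atoms as drawn: C4, O7, N5, C6 and C8. C8 carries an imine nitrogen outside the ring, and C6 carries a hydroxyl group. Two ring bonds are at stake. C4-O7 breaks, and C6-C8 breaks. The ring therefore falls into two fragments. C4 and C8 leave as `N=[C:8]=[CH2:4]`. C6, N5 and O7 leave as `[H]/[O+]=[CH:6]\[NH:5][O-:7]`, drawn with a positive formal charge on the former hydroxyl oxygen and a negative one on O7.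

How did the forecast run from there? The forecaster reasoned that a cumulated fragment and a charge-separated fragment, with nothing around them to steady the charges, should lie well above the ring in energy. From such a climb it expected a saddle point that looks like the products, with both breaking bonds stretched well past their ordinary lengths. The forecaster thought that C4-O7 should be weakened by the neighbouring nitrogen-oxygen bond, and that its cleavage would put negative charge on O7. It expected C6-C8 to be largely broken as well, since the cumulated fragment would gain its stabilisation only once C8 is free. In its lengths, though, the forecaster guessed the greater stretch for the carbon-carbon bond. For the barrier, the forecaster argued that breaking two sigma bonds while separating charge should be costly. It also thought that the hydroxyl lone pair and the imine on C8 would ease the climb somewhat.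

Now the geometry. Where do the two bonds start? The optimised ring has C4-O7 at 1.42 Å at the reactant end of the path and C6-C8 at 1.54 Å. At the saddle point, where the reacting atoms form a ring of five atoms, the calculation finds C4-O7 at 2.20 Å at the transition state. The forecast of 2.05 Å for C4-O7 was 0.15 Å too short, which counts as a hit. The same structure has C6-C8 at 2.08 Å. On this carbon-carbon distance, the forecast of 2.25 Å for C6-C8 was 0.17 Å too long. The guess of a greater stretch for the carbon-carbon bond did not hold: C4-O7 is the more stretched of the two.

How far have the bonds come? A word on conventions: bond orders are Wiberg bond orders in the IAO basis and charges are IAO charges, at B3LYP-D3(BJ)/def2-SVP. In those terms, C4-O7 stands at 65% of its change in bond order at the transition state, and C6-C8 stands at 58% of its change in bond order. The bond order of C4-O7 at the transition state, 0.35, and that of C6-C8, 0.39, are about the same. On average the two breaking bonds stand at 62% of their change in bond order at the transition state. As for the course of the path, along the path the bonds change in one stage, and the computed structure comes with a synchronicity of 0.94 at the transition state. That brings you to the position of the saddle point: the blind forecast that the transition state would be late holds: the saddle point is late.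

Finally the energies, and you need the convention here: what follows is electronic energy at M06-2X/def2-TZVP on geometries from B3LYP-D3(BJ)/def2-SVP in the gas phase wherever nothing else is named, with each barrier counted from the minimum at the reactant end of the path. The step as a whole comes with a 25.2 kcal/mol reaction energy in electronic energy between the minima at the two ends of the path at M06-2X/def2-TZVP//B3LYP-D3(BJ)/def2-SVP in the gas phase. How high is the climb? The computed path has a 50.3 kcal/mol barrier in electronic energy above the minimum at the reactant end of the path at B3LYP-D3(BJ)/def2-SVP in the gas phase. A second functional yields a 60.6 kcal/mol barrier in electronic energy above the minimum at the reactant end of the path at ωB97M-V/def2-TZVP//B3LYP-D3(BJ)/def2-SVP in the gas phase. The third value is a 60.7 kcal/mol barrier in electronic energy above the minimum at the reactant end of the path at M06-2X/def2-TZVP//B3LYP-D3(BJ)/def2-SVP in the gas phase. The blind forecast of 40.0 kcal/mol for the barrier in electronic energy above the minimum at the reactant end of the path at M06-2X/def2-TZVP//B3LYP-D3(BJ)/def2-SVP in the gas phase was 20.7 kcal/mol too low.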